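`CC(=O)OC[C:9]1=[CH:4][CH:5]=[CH:6][C@@H:1]1[SiH3:7]`

Notes to self on one saddle point and the several numbers it can carry.

The five-membered ring has two carbons worth watching. C1 bears the silyl group and one hydrogen, and it is the one saturated carbon of the ring. Its neighbour C9 bears a methylene that ends in an acetate ester, and C9 starts in a double bond to C4.

The step as drawn: `CC(=O)OC[C:9]1=[CH:4][CH:5]=[CH:6][C@@H:1]1[SiH3:7]>>CC(=O)OC[C@@:9]1([SiH3:7])[CH:4]=[CH:5][CH:6]=[CH:1]1`

Reading across, Si7-C1 breaks and Si7-C9 forms. C1-C6 and C4-C5 each rise to a double bond, while C9-C4 and C5-C6 each drop to a single bond. The silyl group ends up on the carbon with the ester side chain, and that carbon is now saturated.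

As drawn, from left to right, this step is a [1,5]-sigmatropic shift of a silyl group around a cyclopentadiene ring.

How high is the barrier? And what do I mean by "the barrier" when one saddle point can be quoted in several kinds of energy? How far does the number move from kind to kind, and what do the low modes and the standard state do to it? Where does the step end up?

What follows is electronic energy at ωB97M-V/def2-TZVP on geometries from B3LYP-D3(BJ)/def2-SVP in the gas phase wherever nothing else is named, with each barrier counted from the reactant at its lowest located minimum.

On that footing the step faces a barrier in electronic energy above the reactant at its lowest located minimum at ωB97M-V/def2-TZVP//B3LYP-D3(BJ)/def2-SVP in the gas phase that comes to 14.1 kcal/mol.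

Zero-point energy is the next kind along, and here the step has a barrier in electronic energy with zero-point energy above the reactant at its lowest located minimum at ωB97M-V/def2-TZVP//B3LYP-D3(BJ)/def2-SVP in the gas phase that comes to 14.1 kcal/mol. As a shift, going from electronic energy to electronic energy with zero-point energy at B3LYP-D3(BJ)/def2-SVP in the gas phase moves the barrier, counted from the reactant at its lowest located minimum, by 0.0 kcal/mol, which counts as about the same.

The enthalpy of activation is the heat content of the saddle point relative to the reactant, meaning the electronic energy difference corrected for zero-point and thermal motion. For this step the calculation has a barrier in enthalpy above the reactant at its lowest located minimum at ωB97M-V/def2-TZVP//B3LYP-D3(BJ)/def2-SVP in the gas phase that comes to 13.5 kcal/mol. Seen as a shift, going from electronic energy to enthalpy at B3LYP-D3(BJ)/def2-SVP in the gas phase moves the barrier, counted from the reactant at its lowest located minimum, by 0.5 kcal/mol, which counts as about the same.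

Free energy comes next, in its harmonic form, with a barrier in free energy (harmonic, 1 atm) above the reactant at its lowest located minimum at ωB97M-V/def2-TZVP//B3LYP-D3(BJ)/def2-SVP in the gas phase that comes to 14.9 kcal/mol. As a shift again, going from electronic energy to free energy (harmonic, 1 atm) at B3LYP-D3(BJ)/def2-SVP in the gas phase moves the barrier, counted from the reactant at its lowest located minimum, by 0.8 kcal/mol, which counts as about the same.

Now the low modes: the step shows a barrier in free energy (low modes after Grimme, 1 atm) above the reactant at its lowest located minimum at ωB97M-V/def2-TZVP//B3LYP-D3(BJ)/def2-SVP in the gas phase that comes to 14.7 kcal/mol. The matching shift: going from electronic energy to free energy (low modes after Grimme, 1 atm) at B3LYP-D3(BJ)/def2-SVP in the gas phase moves the barrier, counted from the reactant at its lowest located minimum, by 0.6 kcal/mol, which counts as about the same.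

The standard state is the last thing to change. The harmonic treatment then gives a barrier in free energy (harmonic, 1 M) above the reactant at its lowest located minimum at ωB97M-V/def2-TZVP//B3LYP-D3(BJ)/def2-SVP in the gas phase that comes to 14.9 kcal/mol. With the Grimme treatment of the low modes, the step has a barrier in free energy (low modes after Grimme, 1 M) above the reactant at its lowest located minimum at ωB97M-V/def2-TZVP//B3LYP-D3(BJ)/def2-SVP in the gas phase that comes to 14.7 kcal/mol.

Now the far end of the path.

The step has a 2.9 kcal/mol reaction energy in electronic energy between the minima at the two ends of the path at ωB97M-V/def2-TZVP//B3LYP-D3(BJ)/def2-SVP in the gas phase.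

The path shows a 3.6 kcal/mol reaction energy in electronic energy between the minima at the two ends of the path at B3LYP-D3(BJ)/def2-SVP in the gas phase.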